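We stand at the board and begin with what sits on the reacting atoms. Take the difluoromethyl member as drawn: `FC(F)[C:6]#[N+:7][S-:1].CCS(=O)(=O)[C:2]#[N:3]>>CCS(=O)(=O)[c:2]1[s:1][n:7][c:6](C(F)F)[n:3]1`. The first reactant, `FC(F)[C:6]#[N+:7][S-:1]`, is a chain of three atoms, C6, N7 and S1, with a triple bond from C6 to N7, a formal positive charge on N7 and a formal negative charge on S1. The difluoromethyl group sits on C6, and S1 carries no group at all. The other reactant, `CCS(=O)(=O)[C:2]#[N:3]`, has a triple bond from C2 to N3, and C2 is bonded directly to the sulfur of an ethylsulfonyl group, a different sulfur from S1.

Which atoms join? The drawn product, `CCS(=O)(=O)[c:2]1[n:3][c:6](C(F)F)[n:7][s:1]1`, holds a five-membered ring with one sulfur, two nitrogens and two carbons. Reading the labels, the two new bonds are C6-N3 and S1-C2. Both triple bonds of the reactants end up as bonds of that ring, S1 and N7 stay bonded, and the ethylsulfonyl group stays on C2.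

All four members run this same reaction with this same cyano compound, and only the group on C6 changes. The trifluoromethyl member starts from `FC(F)(F)[C:6]#[N+:7][S-:1]`, the methyl member from `C[C:6]#[N+:7][S-:1]` and the hydrogen member from `[CH:6]#[N+:7][S-:1]`. The varied group sits directly on C6, an atom of the new bond C6-N3. From S1, an atom of the other new bond, it stands three bonds away, along the chain through N7 and C6. As drawn, the members fall into three groups: the difluoromethyl and trifluoromethyl members have a carbon with fluorines on C6, the methyl member has a carbon with hydrogens alone, and the hydrogen member has a single hydrogen atom there.

Two things stay open on the board. How high is the barrier in each member, and which other quantity changes along with it? We fix the convention for the energies: barriers are counted from the separated molecules; unless something else is named they are given in electronic energy, in the gas phase, at ωB97M-V/def2-TZVP//B3LYP-D3(BJ)/def2-SVP.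

How high is the climb for the two members with fluorines on the group? The barrier in electronic energy above the separated molecules at ωB97M-V/def2-TZVP//B3LYP-D3(BJ)/def2-SVP in the gas phase for the difluoromethyl member, -0.4 kcal/mol, and that for the trifluoromethyl member, 0.3 kcal/mol, are about the same. And the methyl and hydrogen members? The barrier in electronic energy above the separated molecules at ωB97M-V/def2-TZVP//B3LYP-D3(BJ)/def2-SVP in the gas phase for the methyl member, -1.1 kcal/mol, is lower than that for the hydrogen member, 1.3 kcal/mol. On the board we write a range of 2.4 kcal/mol between the lowest and the highest value of the barrier in electronic energy above the separated molecules at ωB97M-V/def2-TZVP//B3LYP-D3(BJ)/def2-SVP in the gas phase in the series.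

Now the reaction energies. In rising order of the reaction energy in electronic energy between the separate, relaxed molecules of the two sides at ωB97M-V/def2-TZVP//B3LYP-D3(BJ)/def2-SVP in the gas phase: the trifluoromethyl member, -73.7 kcal/mol; the difluoromethyl member, -72.0 kcal/mol; the hydrogen member, -67.9 kcal/mol; the methyl member, -65.2 kcal/mol. Does the reaction energy go along with the barrier here? Among the four members, in two of the three pairs that differ in both, the lower barrier in electronic energy above the separated molecules at ωB97M-V/def2-TZVP//B3LYP-D3(BJ)/def2-SVP in the gas phase goes with the higher reaction energy between the separate, relaxed molecules of the two sides, in the other one with the lower: the two do not go one way together.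

We turn to the saddle point. Its description needs a convention of its own: the bond orders are of Wiberg's kind, in the IAO basis and the charges are IAO charges, at B3LYP-D3(BJ)/def2-SVP. In the calculation, the transition state is early in all four members.

How far apart do the atoms of the new bonds stand there? We start with C6-N3, the bond at the atom that bears the varied group. In rising order of the length of C6-N3 at the transition state: the trifluoromethyl member, 2.29 Å, and the difluoromethyl member, 2.31 Å, and the hydrogen member, 2.32 Å, about the same; the methyl member, 2.37 Å. Now S1-C2, at the other end of the three-atom chain. In rising order of the length of S1-C2 at the transition state: the methyl member, 2.40 Å; the hydrogen member, 2.48 Å, and the difluoromethyl member, 2.49 Å, about the same; the trifluoromethyl member, 2.57 Å.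

Then the charges, on the cyano side, at the atom that receives the new bond from C6. For the two members with fluorines, the calculation has -0.28 e on N3 at the transition state of the difluoromethyl member and -0.25 e on N3 at the transition state of the trifluoromethyl member. The other two members have -0.31 e on N3 at the transition state of the methyl member and -0.27 e on N3 at the transition state of the hydrogen member.

What does C6 itself carry, the atom where the members differ? In rising order of the charge on C6 at the transition state: the hydrogen member, 0.03 e; the trifluoromethyl member, 0.10 e; the difluoromethyl member, 0.14 e; the methyl member, 0.22 e. Does the charge on C6 go along with the barrier here? Among the four members, in every pair that differs in both, the lower barrier in electronic energy above the separated molecules at ωB97M-V/def2-TZVP//B3LYP-D3(BJ)/def2-SVP in the gas phase goes with the more positive charge on C6 at the transition state.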